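Which bonds have to be made and broken in `COC(=O)c1ccc([C@@H](C)[CH:3]=[O+:4][BH3-:8])cc1>>COC(=O)c1ccc([C@@H](C)[CH2:3][O:4][BH2:8])cc1`? As drawn, from left to right, this step is a hydride shift from boron to carbon in the Lewis adduct of a borane and a carbonyl compound. Read the labels with me and you get one bond to make, H8-C3, and one to break, B8-H8. H8 starts on boron and ends on carbon. What else changes as drawn? C3-O4 is a double bond on the left, and on the right C3-O4 drops to a single bond. B8-O4 is drawn as a single line on both sides, so look at the formal charges there: on the left O4 carries a plus and B8 a minus, and on the right you see both atoms drawn neutral. The molecule as a whole has no net charge on either side.

Now, what sits at each reacting atom? Start with boron. In the left-hand structure B8 holds three hydrogens, H8 among them, and O4 as its fourth neighbour. In the right-hand structure B8 holds two hydrogens and O4. And O4 itself? It has two neighbours on each side, C3 and B8, and nothing else is attached to it. What about C3? On the left it is the carbon of an aldehyde: it carries one hydrogen of its own, the double bond to O4 and one carbon neighbour. On the right it carries two hydrogens, its own and H8, along with O4 and that same carbon neighbour.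

Which carbon is that neighbour? It is a stereocentre, and it bears a hydrogen, a methyl group and a benzene ring. None of the bonds at this carbon changes in the step. The benzene ring has six carbons and two substituents, set opposite each other: the stereocentre on one side and a methyl ester group on the other. Notice, finally, how the reacting atoms are linked. B8 and C3 are not bonded to each other; each is bonded to O4. H8 therefore goes from one end of the chain B8, O4, C3 to the other end. Counted from the minimum at the reactant end of the path, the energies are electronic, at B3LYP-D3(BJ)/def2-SVP in the gas phase; how far a bond has come is measured by the share made of its change in Wiberg bond order from end to end of the path. 15.0 kcal/mol up to the saddle point, -38.3 kcal/mol from end to end of the path. The saddle point in numbers: H8-C3 2.10 Å (bond order 0.06) and B8-H8 1.24 Å (bond order 0.88). 6%: so far, on the mean, the two forming and breaking bonds have come at the saddle point; over 85 steps of the class, computed alike, the median is 10%, and the middle eight tenths run from 4% to 14%: this step lies inside that span. Of these steps the half with a reaction energy of -37.5 kcal/mol or under has its saddle points at a median of 12%, the other half at 10%: 2 points apart, the more downhill half the further along, but step by step the tie is weak (a correlation of -0.16 between reaction energy and progress; short of -0.50): in this class the two halves do not part clearly; this step is of the more downhill half. Its class beside two others computed alike, in the order of their median reaction energies; each gives that median and the median of how far the bonds have come at the saddle points: this step's own class, 85 steps: -37.5 kcal/mol, 10%; 167 steps of the kind a loss of carbon dioxide from a beta-lactone ([2+2] cycloreversion to an alkene): -14.9 kcal/mol, 59%; 75 steps of the kind a 1,3-shift of a silyl group from nitrogen to oxygen: +4.7 kcal/mol, 50%. On a next step of this step's class allow for 6 points to either side of the class's median: eight of ten or more of its steps lie within that.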